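Which bonds have to be made and broken in `CO[C:7]1=[CH:2][C@H:5](c2cccnc2)[C:6]1=O>>CO[C:7](/[CH:2]=[CH:5]\c1cccnc1)=[C:6]=O`, and between which labelled atoms?

The step drawn here, read from left to right, is an electrocyclic ring opening of a cyclobutenone to a vinylketene.

The bond to break is C6-C5. C2-C5 rises to a double bond, C7-C2 drops to a single bond, and C6-C7 rises to a double bond.

The reactant is built on a four-membered ring of carbon atoms that holds a ketone and one ring double bond. In this ring, C6 is the ketone carbon, bonded to C7 and C5. C7 carries a methoxy group on both sides of the step and stands double-bonded to C2, which bears one hydrogen. C5 is a stereocentre that bears one hydrogen and a pyridine ring, joined through a ring carbon that is not adjacent to the nitrogen.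

The product is an open chain with the pyridine ring at one end and the ketene at the other. C6 is the central ketene carbon, double-bonded to its oxygen and to C7. C5 is now an alkene carbon, and across C2-C5 the drawing places C7 and the pyridine ring cis to each other.

Only the level of the energy changes: the geometries are those of B3LYP-D3(BJ)/def2-SVP; the comparison is of electronic energies in the gas phase; each reaction energy is taken between the minima at the two ends of the path.

The reaction energy of this step is 10.7 kcal/mol at B3LYP-D3(BJ)/def2-SVP, 8.6 kcal/mol at B3LYP-D3(BJ)/def2-TZVP; the shift is -2.1 kcal/mol.

Over 127 counted steps of this class, the median shift is -1.7 kcal/mol and eight of ten fall between -2.2 kcal/mol and -1.0 kcal/mol; this step, one of those counted, lies inside that span.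

As to a further step of the class, the estimate of the reaction energy at B3LYP-D3(BJ)/def2-TZVP is the value at B3LYP-D3(BJ)/def2-SVP less 1.7 kcal/mol, usually to within 0.7 kcal/mol, that span's farthest reach from its median; it is the shift's spread that the margin measures: how near either level comes to the true value is another matter.

This step by the rule: 10.7 kcal/mol less 1.7 kcal/mol comes to 9.0 kcal/mol; at B3LYP-D3(BJ)/def2-TZVP the calculation gives 8.6 kcal/mol, a gap of 0.4 kcal/mol, inside the margin.

How often such an estimate holds was counted on some computed cases of the class; for further cases it may hold less often.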